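Question: what does the step `C=[C:9]([O:5]O)[O:6][C:3](C)=O>>C[C:3](=O)[O:5]O.C=[C:9]=[O:6]` do to its bonds, and what margin does a further step of its class need?

As drawn, C9 in the reactant `C=[C:9]([O:5]O)[O:6][C:3](C)=O` carries three groups: a methylene end by a double bond, a hydroperoxy group through O5, and the oxygen O6, whose other neighbour is the acetyl carbon C3, which bears a methyl group and a carbonyl oxygen. The steps classed with this one are steps that start from one molecule, taken from two public data sets and computed anew; they share one pattern of bonds with it: a carbon-oxygen bond forms, two carbon-oxygen bonds break and a carbon-oxygen single bond becomes a double bond. Of a structure only the changing bonds, and which of them have an atom in common, decide on membership; 10 non-hydrogen atoms is the largest member's size.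

Both reacting oxygens start with two single bonds: O5 to C9 and to its hydroxyl oxygen, O6 to C9 and to C3. C3 and C9 are linked in the reactant through O6 alone. In this step C3-O5 forms, C3-O6 breaks, C9-O5 breaks, and C9-O6 rises to a double bond. At the saddle point the reacting atoms C3, O5, C9 and O6 form a ring of four atoms. One neutral molecule gives two neutral molecules: peroxyacetic acid `C[C:3](=O)[O:5]O`, in which C3 now bears O5 in place of O6, and ketene `C=[C:9]=[O:6]`, in which C9 holds O6 by a new double bond.

B3LYP-D3(BJ)/def2-SVP, gas phase, for energies, geometries and harmonic frequencies alike; in this class one molecule passes through the saddle point, and both barriers count from the minimum at the reactant end of the path. The zero-point energy is the vibrational energy left at absolute zero; the saddle point's share less the starting point's is added to the electronic barrier. For this step the calculation gives 40.0 kcal/mol in electronic energy and 37.8 kcal/mol with zero-point energy: its correction is -2.2 kcal/mol. The class is counted over 110 steps: their median correction is -2.7 kcal/mol, and four in five of them fall between -3.4 kcal/mol and -1.6 kcal/mol; the step told here lies inside that range. With only the electronic barrier of a further step in hand: take off 2.7 kcal/mol, keep 1.1 kcal/mol as margin; at least four of five counted steps lay inside. For this step the median correction gives 37.3 kcal/mol, the computed barrier 37.8 kcal/mol: a gap of 0.5 kcal/mol, inside the margin.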